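`C1CC1[N+:8](=[CH2:9])[O-:4].C[C:3]#[C:1]Br`

Start with the bonds, class. C9-C3 forms and O4-C1 forms; these are the two new bonds. You can read the rest off the drawings. C9-N8 drops to a single bond, and C3-C1, a triple bond in the alkyne, is drawn double in the product. The two partners are `C1CC1[N+:8](=[CH2:9])[O-:4]`, where N8 carries a cyclopropyl group, a methylene end C9 and the oxide oxygen O4, and `C[C:3]#[C:1]Br`, where C3 bears the methyl group and C1 bears the bromine. What comes out? The product is `C[C:3]1=[C:1](Br)[O:4][N:8](C2CC2)[CH2:9]1`, a ring in which O4 is joined to the brominated carbon C1 and C9 to the methyl-bearing carbon C3. At the saddle point the reacting atoms form a ring of five atoms.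

Now you need an energy, and an energy needs a convention. Here it is: barriers are counted from the separated molecules; unless something else is named they are given in electronic energy, in the gas phase, at B3LYP-D3(BJ)/def2-SVP. That is also the level at which the saddle point and the minima on both sides were optimised; every other level is a single point on those geometries. How high is the barrier at the geometry's own level? The saddle point stands at a barrier of 10.7 kcal/mol in electronic energy above the separated molecules at B3LYP-D3(BJ)/def2-SVP in the gas phase.

What does each of the other levels say about this same saddle point? Take them by name, one after another. The next calculation returns a barrier of 9.8 kcal/mol in electronic energy above the separated molecules at PBE0-D3(BJ)/def2-SVP//B3LYP-D3(BJ)/def2-SVP in the gas phase. With the other basis set you get a barrier of 12.9 kcal/mol in electronic energy above the separated molecules at PBE0-D3(BJ)/def2-TZVP//B3LYP-D3(BJ)/def2-SVP in the gas phase. Then comes a barrier of 16.7 kcal/mol in electronic energy above the separated molecules at M06-2X/def2-TZVP//B3LYP-D3(BJ)/def2-SVP in the gas phase. The following single point yields a barrier of 17.3 kcal/mol in electronic energy above the separated molecules at ωB97X-D/def2-TZVP//B3LYP-D3(BJ)/def2-SVP in the gas phase. The remaining one has a barrier of 15.1 kcal/mol in electronic energy above the separated molecules at ωB97M-V/def2-TZVP//B3LYP-D3(BJ)/def2-SVP in the gas phase.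

How does each stand against the geometry's own level? Keep the same sequence of names. Set against B3LYP-D3(BJ)/def2-SVP, PBE0-D3(BJ)/def2-SVP//B3LYP-D3(BJ)/def2-SVP moves the barrier, counted from the separated molecules, by 0.9 kcal/mol, which counts as about the same, both in electronic energy in the gas phase. Set against B3LYP-D3(BJ)/def2-SVP, PBE0-D3(BJ)/def2-TZVP//B3LYP-D3(BJ)/def2-SVP raises the barrier, counted from the separated molecules, by 2.2 kcal/mol, both in electronic energy in the gas phase. Set against B3LYP-D3(BJ)/def2-SVP, M06-2X/def2-TZVP//B3LYP-D3(BJ)/def2-SVP raises the barrier, counted from the separated molecules, by 6.0 kcal/mol, both in electronic energy in the gas phase. Set against B3LYP-D3(BJ)/def2-SVP, ωB97X-D/def2-TZVP//B3LYP-D3(BJ)/def2-SVP raises the barrier, counted from the separated molecules, by 6.6 kcal/mol, both in electronic energy in the gas phase. Set against B3LYP-D3(BJ)/def2-SVP, ωB97M-V/def2-TZVP//B3LYP-D3(BJ)/def2-SVP raises the barrier, counted from the separated molecules, by 4.4 kcal/mol, both in electronic energy in the gas phase.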